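`c1coc(/[CH:6]=[CH:5]/[O:2][CH2:7][CH:4]=[CH2:9])c1`

Look at the ring of atoms in which the bonds change: O2, C5, C6, C9, C4 and C7. In the reactant `c1coc(/[CH:6]=[CH:5]/[O:2][CH2:7][CH:4]=[CH2:9])c1` these six atoms stand in an open chain, with a furan ring attached to C6. What has to happen to reach the aldehyde `c1coc([C@H:6]([CH2:9][CH:4]=[CH2:7])[CH:5]=[O:2])c1`? C6-C9 forms and O2-C7 breaks. C5-O2 rises to a double bond and C7-C4 rises to a double bond. C6-C5 drops to a single bond, and C4-C9 drops to a single bond. At the saddle point the reacting atoms form a ring of six atoms, a chair.

Where do the structures come from? The saddle point and the minima on both sides were optimised at B3LYP-D3(BJ)/def2-SVP in the gas phase, and every other level you meet today is a single point on those geometries. Here is what you can ask. How high is the barrier at the geometry's own level? What does each of the other levels give for it? And how much energy does the step release at each?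

You need one convention before any energy: unless something else is named, an energy here is an electronic energy at B3LYP-D3(BJ)/def2-SVP in the gas phase, and a barrier is counted from the reactant at its lowest located minimum.

Now the barriers, one name after another: on the geometries optimised at B3LYP-D3(BJ)/def2-SVP, the saddle point's and those of the minima on both sides, the barrier in electronic energy above the reactant at its lowest located minimum in the gas phase comes to 26.9 kcal/mol at B3LYP-D3(BJ)/def2-SVP, 28.1 kcal/mol at B3LYP/6-31G(d), 30.4 kcal/mol at B3LYP/def2-SVP, 32.4 kcal/mol at M06-2X/6-311+G(d,p) and 32.5 kcal/mol at ωB97X-D/def2-TZVP.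

What about the two sides of the step? For the geometry's own level the calculation finds a reaction energy of -10.9 kcal/mol in electronic energy between the separate, relaxed molecules of the two sides at B3LYP-D3(BJ)/def2-SVP in the gas phase. Next you have a reaction energy of -9.5 kcal/mol in electronic energy between the separate, relaxed molecules of the two sides at B3LYP/6-31G(d)//B3LYP-D3(BJ)/def2-SVP in the gas phase. Then comes a reaction energy of -8.4 kcal/mol in electronic energy between the separate, relaxed molecules of the two sides at B3LYP/def2-SVP//B3LYP-D3(BJ)/def2-SVP in the gas phase. The fourth level yields a reaction energy of -12.3 kcal/mol in electronic energy between the separate, relaxed molecules of the two sides at M06-2X/6-311+G(d,p)//B3LYP-D3(BJ)/def2-SVP in the gas phase. The fifth yields a reaction energy of -13.8 kcal/mol in electronic energy between the separate, relaxed molecules of the two sides at ωB97X-D/def2-TZVP//B3LYP-D3(BJ)/def2-SVP in the gas phase.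

Now you can take the shifts of the barrier, in the same order of levels. Set against B3LYP-D3(BJ)/def2-SVP, B3LYP/6-31G(d)//B3LYP-D3(BJ)/def2-SVP raises the barrier, counted from the reactant at its lowest located minimum, by 1.1 kcal/mol, both in electronic energy in the gas phase. Set against B3LYP-D3(BJ)/def2-SVP, B3LYP/def2-SVP//B3LYP-D3(BJ)/def2-SVP raises the barrier, counted from the reactant at its lowest located minimum, by 3.5 kcal/mol, both in electronic energy in the gas phase. Set against B3LYP-D3(BJ)/def2-SVP, M06-2X/6-311+G(d,p)//B3LYP-D3(BJ)/def2-SVP raises the barrier, counted from the reactant at its lowest located minimum, by 5.5 kcal/mol, both in electronic energy in the gas phase. Set against B3LYP-D3(BJ)/def2-SVP, ωB97X-D/def2-TZVP//B3LYP-D3(BJ)/def2-SVP raises the barrier, counted from the reactant at its lowest located minimum, by 5.6 kcal/mol, both in electronic energy in the gas phase.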